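B: Given `C1C[N:3](Cc2c([nH]c3c2cccc3)C#N)CCN1c1ccccc1.C[CH2:8][Br:2]>>c1(c(C[N+:3]2([CH2:8]C)CCN(c3ccccc3)CC2)c2ccccc2[nH]1)C#N.[Br-:2]`, what is the barrier?

A: Begin with the drawn atoms. As drawn, the step is a displacement of halide from an alkyl halide by a tertiary amine. Two bonds change: N3-C8 forms and C8-Br2 breaks.

B: What sits on the reacting atoms?

A: The substrate holds N3, a tertiary nitrogen in a six-membered ring. That ring contains another nitrogen, which bears a phenyl group. The third carbon on N3 is a methylene linked to a fused ring system carrying a cyano group. The bromoethane holds C8, a methylene carbon bonded to a methyl group and to Br2.

B: And on the product side?

A: There N3 bears four carbon substituents and a formal positive charge, and Br2 stands alone as bromide.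

B: So what do the two changing bonds measure in each picture?

A: In the reactant the calculation finds C8-Br2 of length 1.96 Å at the reactant end. The saddle point shows 1.99 Å for N3-C8 and 2.53 Å for C8-Br2 at the saddle point. The product has an N3-C8 distance of 1.52 Å at the product end.

B: Lengths alone leave the bonding open. What can you add?

A: For the next numbers, GFN2-xTB provided the Wiberg bond orders and the charges. The saddle point has a bond order of 0.35 for N3-C8 at the transition state, alongside a bond order of 0.53 for C8-Br2.

B: N3 turns cationic and Br2 anionic between the drawn sides. Which partner gives electrons?

A: In the calculation, the substrate has given up charge at the saddle point. On the other side, the bromoethane has taken up charge at the transition state.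

B: Back to my opening question, then. How high?

A: Both geometries and energies stem from OrbMol v2, a neural network potential. Note that numbers mean gas-phase free energy (298 K and 1 atm, low modes treated after Grimme), measured from the separate molecules, where nothing else is named. For this step the calculation arrives at a 38.1 kcal/mol barrier. The path started from a single starting conformer. The potential was fitted to ωB97M-V with def2-TZVPD.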